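Which bonds have to be made and broken in `Cl[C:3]#[N+:8][O-:4].FC(F)(F)/[N:6]=[CH:5]/c1ccccc1>>FC(F)(F)[N:6]1[C:3](Cl)=[N:8][O:4][C@@H:5]1c1ccccc1`? As drawn, from left to right, this step is a 1,3-dipolar cycloaddition of a nitrile oxide to an imine.

Which bonds are made? Two bonds form. C3-N6 forms between the carbon of the nitrile oxide and the nitrogen of the imine. O4-C5 forms between the oxygen of the nitrile oxide and the carbon of the imine. As drawn, no bond breaks outright.

What becomes of the bonds already present? C3-N8 is a triple bond in the nitrile oxide and drops to a double bond. N6-C5 is a double bond in the imine and drops to a single bond. O4-N8 is drawn as a single bond on both sides of the arrow.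

What sits at the reacting atoms? In the nitrile oxide `[O-:4][N+:8]#[C:3]Cl`, C3 bears a chlorine atom, N8 carries a formal positive charge and O4 a formal negative charge. In the imine `FC(F)(F)/[N:6]=[CH:5]/c1ccccc1`, N6 bears a trifluoromethyl group, and C5 bears a hydrogen atom and a phenyl ring.

What is new in the product `FC(F)(F)[N:6]1[C:3](Cl)=[N:8][O:4][C@@H:5]1c1ccccc1`? It holds a five-membered ring of N6, C3, N8, O4 and C5, with two heteroatoms of the ring, O4 and N8, bonded to each other. The formal charges are gone. C3 keeps its chlorine atom and now carries N6 as well, while N6 keeps its trifluoromethyl group and has three single bonds. C5 is now a stereocentre, drawn with one configuration, and bears O4, N6, its hydrogen atom and the phenyl ring.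

Both barriers are electronic energies in the gas phase, counted from the separated molecules, on geometries from B3LYP-D3(BJ)/def2-SVP.

Between B3LYP-D3(BJ)/def2-SVP and B3LYP-D3(BJ)/def2-TZVP this step's barrier moves by +3.3 kcal/mol: from 3.8 kcal/mol to 7.1 kcal/mol.

Over 50 steps of the class, computed alike, that change has a median of +3.1 kcal/mol; its middle eight tenths run from +2.0 kcal/mol to +4.2 kcal/mol: this step lies inside that span.

For a next step of this class computed alike: add the class's median to the barrier at B3LYP-D3(BJ)/def2-SVP and allow for 1.1 kcal/mol: in eight of ten or more of these steps the sum lay that near the barrier at B3LYP-D3(BJ)/def2-TZVP.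

For this step too the sum came within the allowance: 6.9 kcal/mol, 0.2 kcal/mol from its barrier at B3LYP-D3(BJ)/def2-TZVP; taken as it is, the barrier at B3LYP-D3(BJ)/def2-SVP misses that at B3LYP-D3(BJ)/def2-TZVP by 3.3 kcal/mol; this step is one of the 50 steps counted.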